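The 3-cyanophenyl member: `[F:9][C:4][F:7].CC(C)(c1cccc(C#N)c1)[C:5]#[CH:6]>>CC(C)(c1cccc(C#N)c1)[C:5]1=[CH:6][C:4]1([F:9])[F:7]`. The phenyl member: `[F:9][C:4][F:7].CC(C)(c1ccccc1)[C:5]#[CH:6]>>CC(C)(c1ccccc1)[C:5]1=[CH:6][C:4]1([F:9])[F:7]`. Read from left to right, both reactions drawn here are of one class: each is an addition of a singlet carbene to an alkyne (a cyclopropene forms).

Same in both: the carbene partner, the alkyne unit and the bonds that change. The carbene is difluorocarbene, `[F:9][C:4][F:7]`, where C4 carries F9 and F7 and has two bonds. The alkyne partner is terminal: C6 carries a hydrogen, and C5 carries a carbon that bears two methyl groups and an aromatic ring. Two bonds form, C4-C6 and C4-C5, both running from the carbene carbon to the alkyne carbons. No bond breaks as drawn. C6-C5 is drawn triple in the alkyne and double in the product, and C4 keeps both fluorine atoms.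

The one change: the 3-cyanophenyl member has a cyano group on the aromatic ring, meta to the ring carbon joined to the dimethyl carbon, and the phenyl member has a hydrogen at that position. The group sits on no atom that gains a bond here, and next to none. From C5 the path runs through the dimethyl carbon, the attached ring carbon and one further ring carbon to the ring carbon that bears the cyano group.

Each product is a cyclopropene, a three-membered ring with one double bond and two fluorine atoms on its saturated carbon. The ring atoms are C4, C5 and C6, with C5 still bearing the dimethyl carbon and C6 its hydrogen.

Two barriers that lie 1.0 kcal/mol or less apart count as too close to call; both members' barriers are counted from the separated molecules; both kinds of energy are computed on one set of geometries, optimised at B3LYP-D3(BJ)/def2-SVP, with the harmonic frequencies from there; the level B3LYP-D3(BJ)/def2-SVP and the gas phase apply to every barrier here; the free energies are for 298.15 K, each molecule taken as an ideal gas at 1 atm; at the saddle point the two molecules move as one: of two molecules' translation and rotation only one molecule's is left, and the free energy counts that loss where the electronic energy does not.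

In electronic energy the calculation gives 3.8 kcal/mol for the 3-cyanophenyl member and 5.7 kcal/mol for the phenyl member, a gap of 1.9 kcal/mol with the 3-cyanophenyl member as the lower.

The 3-cyanophenyl member comes to a barrier of 16.0 kcal/mol in free energy, the phenyl member to one of 17.4 kcal/mol: the two lie 1.4 kcal/mol apart, and the 3-cyanophenyl member has the lower barrier.

The change from electronic energy to free energy moves the 3-cyanophenyl member's barrier by +12.2 kcal/mol and the phenyl member's by +11.7 kcal/mol; the phenyl member's barrier less the 3-cyanophenyl member's makes a gap of +1.9 kcal/mol before the change and of +1.4 kcal/mol after, a move of 0.5 kcal/mol.

Over 79 counted pairs, made of 36 reactions of this class, a barrier's move has a median size of 11.8 kcal/mol, a gap's move one of 0.2 kcal/mol, and eight of ten gaps move by no more than 0.5 kcal/mol; where the gap is called in electronic energy, in 33 pairs, the order holds in free energy in 30, turns in none and is too close to call in 3; the count takes in this pair too.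

For a further pair of this class, what the gap is in electronic energy serves as the estimate in free energy, and eight of ten stay within 0.5 kcal/mol of that; a barrier by itself moves by 11.8 kcal/mol in the median, at least twice as far as a gap (0.2 kcal/mol); none of these numbers says how accurate the harmonic treatment is.

With 0.5 kcal/mol, the move of this pair's gap lies within the allowance of 0.5 kcal/mol; and the order stands: the lower barrier is the 3-cyanophenyl member's in electronic energy and in free energy.

How often such an estimate holds was counted on some computed cases of the class; for further cases it may hold less often.

With the geometries unchanged, a better level, ωB97M-V/def2-TZVP, gives electronic barriers of 11.1 kcal/mol for the 3-cyanophenyl member and 12.2 kcal/mol for the phenyl member.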